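Let us put the step on the board: `C[SiH:4](C)[C@H:3]1[CH:5]=[CH:8][CH:9]=[C:6]1C1CCC1>>C[SiH:4](C)[C@@H:5]1[CH:3]=[C:6](C2CCC2)[CH:9]=[CH:8]1`.

As drawn, from left to right, this step is a [1,5]-sigmatropic shift of a silyl group around a cyclopentadiene ring.

The forecaster pictured the silicon passing over the C3-C5 edge in a bridging geometry. The forecaster reasoned that a large, soft silicon atom with long bonds to carbon should tolerate such a three-centre arrangement. It expected this shift to run with a lower barrier than the corresponding hydrogen or alkyl shifts.

Let us pause and read the drawing with that picture in mind. The reactant is a five-membered carbon ring, and the silicon, with its two methyl groups and its hydrogen, is bonded to C3. C3 is joined to both C5 and C6, and C6 carries the cyclobutyl group. On the right-hand side, the silicon is bonded to C5, and C3 now stands between C5 and C6. Si4-C5 forms and Si4-C3 breaks. C3-C6 and C8-C9 each rise to a double bond, while C5-C8 and C9-C6 each drop to a single bond.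

The forecaster noticed the same change in the substituents and reasoned that the silicon and the cyclobutyl group would be more relaxed in the product. It reasoned that the step should therefore release energy; that release should pull the transition state slightly toward the reactant side and lower the barrier a little. The forecaster expected both bonds to silicon to be stretched beyond a normal single bond at the transition state. It expected the breaking Si4-C3 to be a little shorter than the forming Si4-C5. The forecaster judged the bridged geometry to be nearly symmetric and the pull small; it concluded that the transition state would be central.

Now we turn to the energies. What follows is electronic energy at PBE0-D3(BJ)/def2-SVP on geometries from B3LYP-D3(BJ)/def2-SVP in the gas phase wherever nothing else is named, with each barrier counted from the reactant at its lowest located minimum. Between the two sides of the equation stands a 0.6 kcal/mol reaction energy in electronic energy between the separate, relaxed molecules of the two sides at PBE0-D3(BJ)/def2-SVP//B3LYP-D3(BJ)/def2-SVP in the gas phase. For the climb itself, the calculation gives a barrier in electronic energy above the reactant at its lowest located minimum at PBE0-D3(BJ)/def2-SVP//B3LYP-D3(BJ)/def2-SVP in the gas phase that comes to 12.8 kcal/mol. The blind forecast of 14.0 kcal/mol for the barrier in electronic energy above the reactant at its lowest located minimum at PBE0-D3(BJ)/def2-SVP//B3LYP-D3(BJ)/def2-SVP in the gas phase was 1.2 kcal/mol too high, which counts as a hit.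

Let us go to the geometry and take the breaking bond next. Along the path we have Si4-C3 measuring 1.93 Å at the reactant end of the path and Si4-C3 measuring 2.18 Å at the transition state. The forecast of 2.22 Å for Si4-C3 was 0.04 Å too long, which counts as a hit.

We move across the board to the forming bond, which has Si4-C5 measuring 1.93 Å at the product end of the path and Si4-C5 measuring 2.17 Å at the transition state. The forecast of 2.30 Å for Si4-C5 was 0.13 Å too long, which counts as a hit. Setting the two side by side on the board, Si4-C5 at the transition state, 2.17 Å, and Si4-C3, 2.18 Å, are about the same.

Lengths tell us where the atoms are, so we ask next about the electrons between them. By bond order is meant the Wiberg bond order in the IAO basis, by charge the IAO charge, at B3LYP-D3(BJ)/def2-SVP. Going round the ring, we meet a C3-C6 bond order of 1.32 at the transition state and a C8-C9 bond order of 1.45. Then come a C5-C8 bond order of 1.34 and a C9-C6 bond order of 1.41.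

What about the charges on the three atoms at the centre of the shift? The carbon that starts out holding the silicon has a charge of -0.36 e on C3 at the reactant end of the path, then a charge of -0.25 e on C3 at the transition state. The carbon that receives it has a charge of -0.17 e on C5 at the reactant end of the path, then a charge of -0.25 e on C5 at the transition state. The silicon itself has a charge of 0.96 e on Si4 at the reactant end of the path, then a charge of 0.99 e on Si4 at the transition state.

How far have the two bonds to silicon come? The optimised structure has an Si4-C5 bond order of 0.41 and an Si4-C3 bond order of 0.40. Si4-C5 has covered 51% of the way to its product bond order, and Si4-C3 has covered 52% of the way to its product bond order. At the transition state, Si4-C3 and Si4-C5 are about equally far along. The two forming and breaking bonds have made 51% of their change in bond order on average at the transition state. The path runs in one stage. The blind forecast that the transition state would be central holds: this is a central transition state.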